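The reaction is `CC1(C)C[CH:2](C)[C:5]1(N)[OH:4]>>CC(C)(C[CH2:2]C)[C:5](N)=[O:4]`, in which a four-membered carbon ring carrying an amino group and a hydroxyl group on the same carbon gives an open-chain amide. How high is the barrier, and where does the transition state lie between the two sides? On the convention of the answer: barriers are counted from the reactant as the data set optimised it on its own; unless something else is named they are given in electronic energy, in the gas phase, at B3LYP-D3/TZVP. The RGD1 data set reports no path followed from this saddle point at a DFT level; it assigned the saddle point to this reaction with a trained classifier; the energies, at B3LYP-D3/TZVP, are the set's own, and the bond orders and charges are ours, at B3LYP-D3(BJ)/def2-SVP on the set's geometries.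

The solution begins with the drawn structures. In the reactant `CC1(C)C[CH:2](C)[C:5]1(N)[OH:4]`, C5 is a ring carbon that bears the amino group and the oxygen O4, and O4 bears H4. C2 is the neighbouring ring carbon with a methyl group. In the product `CC(C)(C[CH2:2]C)[C:5](N)=[O:4]` the ring is gone. C2-C5 breaks and O4-H4 breaks, while C2-H4 forms. C5-O4 rises to a double bond, so C5 is the carbonyl carbon of the amide. The four reacting atoms C2, C5, O4 and H4 form a ring of four atoms at the saddle point, with the hydrogen placed between oxygen and carbon across the opening carbon-carbon bond.

The questions for a solver are how stretched the carbon-carbon bond is, where the hydrogen sits, and what the arrangement costs. The forecaster reasoned that a four-centred hydrogen shift is intrinsically costly, because the hydrogen would be shared between oxygen and carbon at a tight angle. It reasoned further that the carbon-carbon bond would break with no help from an adjacent pi system. Against this, the forecaster argued that opening the small ring and the lone pair of the amino group next to the developing carbonyl should bring the cost down. The forecaster therefore expected a barrier that would be high yet below that of an unstrained analogue. For the geometry, the forecaster pictured a considerably stretched carbon-carbon bond, and it expected the hydrogen to be shared about evenly between its two partners, with a lengthened bond to oxygen.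

On the geometry, the calculation gives 1.79 Å for C2-H4 and 1.05 Å for O4-H4 and 2.46 Å for C2-C5 at the transition state. On the ring bond: the forecast of 2.10 Å for C2-C5 was 0.36 Å too short. On the bond from oxygen to hydrogen: the forecast of 1.25 Å for O4-H4 was 0.20 Å too long.

How far has each bond changed? On the terms used: bond orders are Wiberg bond orders in the IAO basis and charges are IAO charges, at B3LYP-D3(BJ)/def2-SVP on the data set's geometries. The calculation gives a bond order of 0.24 for C2-C5 at the transition state and a bond order of 0.60 for O4-H4. On the shares of change: C2-C5 has made 74% of its change in bond order, and O4-H4 has made 30% of its change in bond order. For the new bond to carbon, C2-H4 has made 21% of its change in bond order. Among the breaking bonds, at the transition state, C2-C5 is further along than O4-H4. The saddle point has C2 with a charge of -0.45 e at the transition state and C5 with a charge of 0.43 e. On the average over the bonds: the three forming and breaking bonds have made 42% of their change in bond order on average, and the transition state is central.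

Now the energies. The calculation gives a barrier of 55.3 kcal/mol in electronic energy at B3LYP-D3/TZVP in the gas phase (above the reactant as the data set optimised it on its own). On the height: the blind forecast of 44.0 kcal/mol for the barrier in electronic energy at B3LYP-D3/TZVP in the gas phase (above the reactant as the data set optimised it on its own) was 11.3 kcal/mol too low. Between the two sides the calculation gives a reaction energy in electronic energy at B3LYP-D3/TZVP in the gas phase (between the molecules of the two sides, each as the data set optimised it on its own) that comes to -31.3 kcal/mol. For the back reaction it gives a reverse barrier in electronic energy at B3LYP-D3/TZVP in the gas phase (above the product as the data set optimised it on its own) that comes to 86.7 kcal/mol.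

In short: a barrier of 55.3 kcal/mol in electronic energy at B3LYP-D3/TZVP in the gas phase (above the reactant as the data set optimised it on its own); a central transition state.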